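The bonds that have to be made and changed can be read from the labels of the reaction `C=C[C:5]#[N+:3][O-:7].COC(=O)[C:1]1=[CH:2]C(=O)C=CC1=O>>C=C[C:5]1=[N:3][O:7][C@@H:2]2C(=O)C=CC(=O)[C@:1]12C(=O)OC`. As drawn, from left to right, this step is a 1,3-dipolar cycloaddition of a nitrile oxide to an alkene. C5-C1 forms and O7-C2 forms, each a new sigma bond between the two molecules. C5-N3 drops to a double bond, and C1-C2 drops to a single bond. Every atom of both reactants is found in the product. The nitrile oxide `C=C[C:5]#[N+:3][O-:7]` brings the chain of C5, N3 and O7. C5 is triply bonded to N3 and carries a vinyl group as its one substituent. N3 bears the formal positive charge, and O7, bonded to N3 alone, bears the formal negative charge. The alkene `COC(=O)[C:1]1=[CH:2]C(=O)C=CC1=O` is a quinone: a six-membered ring with two ketone groups at opposite ring positions and two carbon-carbon double bonds. The reacting double bond lies between C1 and C2. C1 bears the methyl ester group, and its other ring neighbour is a ketone carbon. C2 bears one hydrogen, and its other ring neighbour is the second ketone carbon. The labels fix the pairing of the ends: the carbon end of the nitrile oxide bonds to the ester-bearing C1, and its oxygen end bonds to the hydrogen-bearing C2. The vinyl group, the ester group, both ketone groups and the unlabelled ring double bond stand unchanged in the product `C=C[C:5]1=[N:3][O:7][C@@H:2]2C(=O)C=CC(=O)[C@:1]12C(=O)OC`. New in it is a five-membered ring of C5, N3, O7, C2 and C1, which shares C1 and C2 with the six-membered ring. C5 now bears the vinyl group and a double bond to N3, and the formal charges are gone. C1 bears the ester group, C5, C2 and a ketone carbon; C2 bears O7, its hydrogen, C1 and a ketone carbon. Both are drawn as stereocentres. Counted from the separated molecules; in this class two molecules meet at the saddle point; all at B3LYP-D3(BJ)/def2-SVP in the gas phase, the geometries and harmonic frequencies too. Vibrations keep half a quantum each even at absolute zero: the zero-point energy; its change on the way to the saddle point goes into the barrier. 2.4 kcal/mol in electronic energy, 3.2 kcal/mol with zero-point energy: a correction of +0.8 kcal/mol. Over 1,460 counted reactions of the class: a median of +0.8 kcal/mol, +0.2 kcal/mol to +1.2 kcal/mol for four in five. What to try on a further reaction of the class: add 0.8 kcal/mol, allow a margin of 0.6 kcal/mol; at least four cases in five stayed inside that. Here: 3.2 kcal/mol by the sum, 3.2 kcal/mol by the calculation: 0.0 kcal/mol apart, inside the margin.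

How often such an estimate holds was counted on some computed cases of the class; for further cases it may hold less often.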